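The bonds to be made and broken stand in the labels of `F[B-:4](F)([CH2:7][CH:3]=[CH2:1])[N+:5](C1CCC1)=[CH2:8]>>F[B:4](F)[N:5](C1CCC1)[CH2:8][CH2:1][CH:3]=[CH2:7]`: C1-C8 forms and C7-B4 breaks.

As drawn, from left to right, this step is a transfer of the allyl group from boron to the imine carbon within the adduct of an allylborane with an imine, over a ring of six, giving an aminoborane.

What is the reactant? It is a single molecule with a formal negative charge on B4 and a formal positive charge on N5, and a bond from B4 to N5 joins these two centres. B4 carries two fluorine atoms and the allyl chain, which is attached through C7 and runs on to C3 and the methylene end C1. N5 carries a cyclobutyl ring and stands double-bonded to C8, a methylene carbon.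

What shape do the reacting atoms take at the saddle point? Their ring of six atoms is a chair: C1, C3, C7, B4, N5 and C8 lie roughly as in the chair form of cyclohexane.

What is new in the product? C3-C7 rises to a double bond and C1-C3 drops to a single bond, which leaves a chain that ends in the methylene C7 and is linked through C8 to N5. N5-C8 drops to a single bond, and the formal charges are gone: B4 now bears two fluorine atoms and N5, and N5 bears B4, C8 and the cyclobutyl ring.

In the steps of this class one molecule passes through the saddle point; either barrier is a height above the reactant at its lowest located minimum; energies, harmonic frequencies and geometries are from B3LYP-D3(BJ)/def2-SVP, the gas ideal, 1 atm, 298.15 K.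

The Gibbs free energy of activation is the electronic barrier plus the changes in zero-point energy and thermal enthalpy, plus the entropy term, which is minus the temperature times the change in entropy.

In free energy the barrier of this step reads 8.0 kcal/mol, in electronic energy 6.3 kcal/mol: they differ by the correction, +1.7 kcal/mol.

192 steps of the class are counted: their median correction is +1.6 kcal/mol, and four of five run from +1.0 kcal/mol to +2.4 kcal/mol; this step's correction lies inside that range.

The electronic barrier of a further step, raised by 1.6 kcal/mol, estimates the barrier in free energy; the margin, 0.8 kcal/mol, was enough for at least four in five counted steps.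

Here: 6.3 kcal/mol plus 1.6 kcal/mol makes 7.9 kcal/mol, against 8.0 kcal/mol computed: 0.1 kcal/mol apart, inside the margin.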